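How high is the barrier of this step, and how close does a forecast made from the bare structures come to it?

Start with what the forecaster had in hand: the structures, the bonds that change, the level, the medium and the question. It saw nothing of the calculation, neither a length nor an energy nor a bond order. Here is the drawing it worked from, and we will work from it too: `Fc1c(F)c(F)c([C:8]#[N+:6][S-:2])c(F)c1F.CS[C:3]#[C:5]C>>CS[c:3]1[c:8](-c2c(F)c(F)c(F)c(F)c2F)[n:6][s:2][c:5]1C`. The step drawn here, read from left to right, is a 1,3-dipolar cycloaddition of a nitrile sulfide to an alkyne. Partner A is `Fc1c(F)c(F)c([C:8]#[N+:6][S-:2])c(F)c1F`, which bears S2, N6 and C8, and partner B is `C[C:5]#[C:3]SC`, which bears C3 and C5.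

Read the drawing slowly. Partner A is a chain of C8, N6 and S2, with a triple bond drawn between C8 and N6, a formal positive charge on N6 and a formal negative charge on S2. The pentafluorophenyl group stands on C8. Partner B has a triple bond between C3 and C5, with the methylthio group on C3 and the methyl group on C5. Two bonds form, C8-C3 and S2-C5. The product holds a five-membered ring.

From there the forecaster argued forward. The forecaster reasoned that the pentafluorophenyl group should pull electron density from C8. It reasoned that C8 would then pair with C3, the alkyne carbon with the donating methylthio group, mistaking C3 for the nucleophilic end, which with such a donor is the far carbon, C5. It expected C8-C3 to be the tighter contact at the transition state. It expected S2-C5 to stay stretched, since bonds to sulfur should be long in any case. The forecaster thought nitrile sulfides would be reactive dipoles. It reasoned that the opposing bias of the two partners should ease the barrier further. The forecaster expected a cost from losing the triple bond and bending the dipole. It concluded that a strongly downhill step with long forming bonds should have an early transition state.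

Now open the calculation, and take the geometry before anything else. The saddle point it locates has a single imaginary frequency of 351i cm-1. On the carbon-carbon side the optimised structure has C8-C3 at 2.34 Å at the transition state, and the forecast of 2.20 Å for C8-C3 was 0.14 Å too short, which counts as a hit. Next stands S2-C5 at 2.71 Å; the forecast of 2.62 Å for S2-C5 was 0.09 Å too short, which counts as a hit. The finished ring has C8-C3 at 1.44 Å at the product end of the path and S2-C5 at 1.73 Å. Along the path the bonds change in one stage. The motion over the saddle point involves both contacts: C8-C3 makes up 75% of the stretching of the two forming bonds in the imaginary mode, and S2-C5 makes up 25% of the stretching of the two forming bonds in the imaginary mode.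

For the next question you need a convention: charges are IAO charges and bond orders are Wiberg bond orders in the IAO basis, at B3LYP-D3(BJ)/def2-SVP. How far have the bonds come at the saddle point? The two new contacts show a C8-C3 bond order of 0.21 at the transition state and an S2-C5 bond order of 0.23. Inside the partners stand a C8-N6 bond order of 2.17 and a C3-C5 bond order of 2.47. C8-C3 stands at 18% of its change in bond order, and S2-C5 stands at 19% of its change in bond order. The two forming bonds have made 19% of their change in bond order on average, and the blind forecast that the transition state would be early holds: this is an early transition state.

Turn to the frontier orbitals. Partner B brings the HOMO of partner B at -5.8 eV at B3LYP-D3(BJ)/def2-SVP and the LUMO of partner B at 0.2 eV at B3LYP-D3(BJ)/def2-SVP. Partner A brings the HOMO of partner A at -6.3 eV at B3LYP-D3(BJ)/def2-SVP and the LUMO of partner A at -2.6 eV at B3LYP-D3(BJ)/def2-SVP. The gap from the HOMO of partner B to the LUMO of partner A at B3LYP-D3(BJ)/def2-SVP, 3.2 eV, is smaller than the gap from the HOMO of partner A to the LUMO of partner B at B3LYP-D3(BJ)/def2-SVP, 6.4 eV. What of the charge between the two? Partner A has given up 0.05 e of charge at the transition state, and partner B has taken up 0.05 e of charge at the transition state. At the sulfur end, the path begins with S2 with a charge of -0.05 e at the reactant end of the path and reaches S2 with a charge of 0.05 e at the transition state.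

Energies come last, and they need a convention of their own: what follows is electronic energy at ωB97M-V/def2-TZVP on geometries from B3LYP-D3(BJ)/def2-SVP in the gas phase wherever nothing else is named, with each barrier counted from the complex of the two partners. The climb can be split into the cost of deforming each partner and the gain from their contact. The 13.2 kcal/mol of electronic energy to distort partner A, the 10.7 kcal/mol of electronic energy to distort partner B and the electronic interaction energy of -18.0 kcal/mol between them add up to the barrier of 5.9 kcal/mol in electronic energy above the separated molecules at B3LYP-D3(BJ)/def2-SVP in the gas phase. Beside it stands a barrier in electronic energy above the complex of the two partners at B3LYP-D3(BJ)/def2-SVP in the gas phase that comes to 18.6 kcal/mol. Keep basis-set superposition in mind: with a double-zeta basis, partners that sit close use each other's basis functions, so the complex and the saddle point both come out a few kcal/mol too low relative to the separated molecules. The electronic distortion energy of partner B at B3LYP-D3(BJ)/def2-SVP in the gas phase, 10.7 kcal/mol, is smaller than that of partner A, 13.2 kcal/mol. Over the whole step the calculation arrives at a reaction energy in electronic energy between the minima at the two ends of the path at ωB97M-V/def2-TZVP//B3LYP-D3(BJ)/def2-SVP in the gas phase that comes to -79.5 kcal/mol.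

Two continuum models give a view of the medium. Going from the gas phase to the SMD (solvation model based on density) continuum model of toluene at B3LYP-D3(BJ)/def2-SVP, in electronic energy, raises the barrier, counted from the separated molecules, by 2.6 kcal/mol. Going from the gas phase to the SMD (solvation model based on density) continuum model of acetonitrile at B3LYP-D3(BJ)/def2-SVP, in electronic energy, raises the barrier, counted from the separated molecules, by 3.5 kcal/mol.

That leaves your question, the height of the climb. The climb comes out as a barrier in electronic energy above the complex of the two partners at ωB97M-V/def2-TZVP//B3LYP-D3(BJ)/def2-SVP in the gas phase that comes to 18.4 kcal/mol. The blind forecast of 13.0 kcal/mol for the barrier in electronic energy above the complex of the two partners at ωB97M-V/def2-TZVP//B3LYP-D3(BJ)/def2-SVP in the gas phase was 5.4 kcal/mol too low.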